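`CN(C)[c:1]1nc[cH:5][n:8][n:9]1.c1coc(C[C:4]#[CH:3])n1`

Four bonds have to be made or broken in this step, C1-C3, C5-C4, C1-N9 and N8-C5, and their atoms carry the same labels on both sides of the drawing: `CN(C)[c:1]1nc[cH:5][n:8][n:9]1.c1coc(C[C:4]#[CH:3])n1>>CN(C)[c:1]1nc[cH:5][c:4](Cc2ncco2)[cH:3]1.[N:8]#[N:9]`. The step drawn here, read from left to right, is a Diels-Alder reaction of a triazine or pyridazine with an alkyne in which dinitrogen leaves in the same kinetic step. From the saddle point the path followed at this level leads down to the aromatic ring and dinitrogen and passes the bicyclic adduct's geometry without stopping at a minimum.

The left side holds two molecules. One is a triazine, a six-membered ring of three nitrogens and three carbons. In it, N8 and N9 are bonded to each other, C1 lies between N9 and the third ring nitrogen, and C5 is bonded to N8. C1 carries a dimethylamino group and C5 carries one hydrogen. The other molecule is a terminal alkyne. Its end carbon C3 carries a hydrogen, and C4 carries a methylene group. That methylene links the alkyne to an oxazole ring, at the ring carbon between the oxygen and the nitrogen.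

The right side also holds two molecules: a pyridine, a six-membered ring with one nitrogen, and dinitrogen, built from N8 and N9 and drawn with a triple bond. C1-C3 forms, joining the hydrogen-bearing end of the alkyne to the carbon with the dimethylamino group. C5-C4 forms, joining the alkyne carbon with the methylene group to the triazine carbon with the hydrogen. C1-N9 breaks, and N8-C5 breaks. The triple bond C3-C4 of the alkyne is drawn as a ring bond of the pyridine. The new ring reads C1, C3, C4, C5, then the carbon and the nitrogen that were already bonded in the triazine.

The comparison is of electronic energies in the gas phase; each reaction energy is taken between the separate, relaxed molecules of the two sides; one set of geometries, optimised at B3LYP-D3(BJ)/def2-SVP, serves both levels. For this step the calculation gives a reaction energy of -90.9 kcal/mol at B3LYP/def2-SVP and of -95.1 kcal/mol at B3LYP-D3(BJ)/def2-SVP: a shift of -4.2 kcal/mol. For this class (156 counted steps), the same change of level shifts the reaction energy by -3.9 kcal/mol in the median, by -5.6 kcal/mol to -2.8 kcal/mol in eight of ten; this step, one of those counted, lies inside that span. With a further step of this class in hand, the reaction energy at B3LYP-D3(BJ)/def2-SVP is estimated as the one at B3LYP/def2-SVP less 3.9 kcal/mol, allowing 1.7 kcal/mol, that span's farthest reach from its median; such a margin covers the move from one level to the other and says nothing of the error left at the second. For this step the rule yields -90.9 kcal/mol less 3.9 kcal/mol, that is -94.8 kcal/mol; at B3LYP-D3(BJ)/def2-SVP the calculation gives -95.1 kcal/mol; the difference, 0.3 kcal/mol, is inside the margin.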